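In `COC(OC)[N:10]=[C:9]=[N:8]C`, C9 stands between two nitrogen atoms and is joined to each of them by a double bond. N8 carries a methyl group, and N10 carries a carbon that bears two methoxy groups and one hydrogen. In `C[C:2](=[O:6])[OH:1]`, C2 carries a methyl group, a doubly bonded O6 and O1, and O1 carries H1. The reaction as drawn is `COC(OC)[N:10]=[C:9]=[N:8]C.C[C:2](=[O:6])[OH:1]>>COC(OC)/[N:10]=[C:9](/[NH:8]C)[O:6][C:2](C)=[O:1]`. The step drawn here, read from left to right, is an addition of a carboxylic acid to a carbodiimide over a ring of six, giving the O-acylisourea.

Reading the two sides of the drawing, the new bonds are N8-H1 and C9-O6, and O1-H1 breaks. C2-O1 rises to a double bond, O6-C2 drops to a single bond, and N8-C9 drops to a single bond. The methyl group stays on N8, and the carbon with its two methoxy groups stays on N10.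

The saddle point and the minima on both sides were optimised at B3LYP-D3(BJ)/def2-SVP, and each further level below is a single point on those structures. Two questions are open. How high is the barrier at the level of the geometry? What number does each further level put on this same saddle point?

Energies are given in electronic energy at B3LYP-D3(BJ)/def2-SVP in the gas phase, unless something else is named, and a barrier is counted from the separated molecules. For the step itself, the calculation gives a 2.0 kcal/mol barrier in electronic energy above the separated molecules at B3LYP-D3(BJ)/def2-SVP in the gas phase. The two sides of the drawing are separated by a reaction energy in electronic energy between the separate, relaxed molecules of the two sides at B3LYP-D3(BJ)/def2-SVP in the gas phase that comes to -21.7 kcal/mol.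

Two of the further levels share one functional and differ in basis set, and they are taken one after the other. What comes from the level with the basis set of the geometry? Going from B3LYP-D3(BJ)/def2-SVP to PBE0-D3(BJ)/def2-SVP//B3LYP-D3(BJ)/def2-SVP, in electronic energy in the gas phase, moves the barrier, counted from the separated molecules, by 0.4 kcal/mol, which counts as about the same. For the two sides of the step, there is a reaction energy in electronic energy between the separate, relaxed molecules of the two sides at PBE0-D3(BJ)/def2-SVP//B3LYP-D3(BJ)/def2-SVP in the gas phase that comes to -24.9 kcal/mol. The saddle point carries a 1.6 kcal/mol barrier in electronic energy above the separated molecules at PBE0-D3(BJ)/def2-SVP//B3LYP-D3(BJ)/def2-SVP in the gas phase, and beside it stands a 14.5 kcal/mol barrier in electronic energy above the complex of the two partners at PBE0-D3(BJ)/def2-SVP//B3LYP-D3(BJ)/def2-SVP in the gas phase. Keep basis-set superposition in mind: with a double-zeta basis, partners that sit close use each other's basis functions, so the complex and the saddle point both come out a few kcal/mol too low relative to the separated molecules.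

What does the partner level with the other basis set give on the same structures? The saddle point now carries a 6.3 kcal/mol barrier in electronic energy above the separated molecules at PBE0-D3(BJ)/def2-TZVP//B3LYP-D3(BJ)/def2-SVP in the gas phase. The two sides of the step stand at a reaction energy in electronic energy between the separate, relaxed molecules of the two sides at PBE0-D3(BJ)/def2-TZVP//B3LYP-D3(BJ)/def2-SVP in the gas phase that comes to -18.6 kcal/mol. Set against the level of the geometry, going from B3LYP-D3(BJ)/def2-SVP to PBE0-D3(BJ)/def2-TZVP//B3LYP-D3(BJ)/def2-SVP, in electronic energy in the gas phase, raises the barrier, counted from the separated molecules, by 4.3 kcal/mol.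

One further functional remains, and it comes with that same basis set. What does it put on this saddle point? The answer is a 9.4 kcal/mol barrier in electronic energy above the separated molecules at M06-2X/def2-TZVP//B3LYP-D3(BJ)/def2-SVP in the gas phase. For the two sides of the step, the same single points yield a reaction energy in electronic energy between the separate, relaxed molecules of the two sides at M06-2X/def2-TZVP//B3LYP-D3(BJ)/def2-SVP in the gas phase that comes to -18.9 kcal/mol. Set against the level of the geometry once more, going from B3LYP-D3(BJ)/def2-SVP to M06-2X/def2-TZVP//B3LYP-D3(BJ)/def2-SVP, in electronic energy in the gas phase, raises the barrier, counted from the separated molecules, by 7.4 kcal/mol.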